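`C[C:6](C)=[CH:5]C(F)(F)F.C1CC1[C:8](=[O:3])[O:2][OH:1]>>C[C:6]1(C)[C@@H:5](C(F)(F)F)[O:1]1.C1CC1[C:8]([OH:3])=[O:2]`

`C[C:6](C)=[CH:5]Br.C1CC1[C:8](=[O:3])[O:2][OH:1]>>C[C:6]1(C)[C@@H:5](Br)[O:1]1.C1CC1[C:8]([OH:3])=[O:2]`

Taken from left to right as drawn, each of the two reactions is an epoxidation of an alkene by a peracid (the Prilezhaev reaction).

Both reactions share one oxidant on the left-hand side, a peracid: C8 bears a cyclopropane ring, a double bond to O3 and a single bond to O2, O2 is bonded to O1, and O1 carries H1. Both also share one molecule on the right-hand side, the carboxylic acid of that ring, with the former H1 on O3. The other molecule on the left-hand side is an alkene with a C6-C5 double bond: C6 carries two methyl groups, C5 carries one hydrogen and the group that varies. On the right-hand side it is an epoxide, a three-membered ring of C5, C6 and O1.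

Three bonds are new on the right-hand side: C6-O1, C5-O1 and H1-O3. Two are gone: O1-H1 and O1-O2. C6-C5 drops to a single bond, O2-C8 rises to a double bond, and C8-O3 drops to a single bond.

One group is changed. The trifluoromethyl member has a trifluoromethyl group on C5, and the bromo member has a bromo group there. On both sides this group is bonded directly to C5, an atom whose bonds change: an alkene carbon on the left-hand side, a ring carbon of the epoxide on the right-hand side.

Right-hand side less left-hand side, taken between the separate, relaxed molecules of the two sides: that is either member's reaction energy; the four reaction energies are electronic energies, computed for the gas phase; two reaction energies within 1.0 kcal/mol of each other are too close to call; otherwise the more negative one is named as the lower; structures are not part of the comparison: reactants and products are those optimised at B3LYP-D3(BJ)/def2-SVP for both levels.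

The reaction energies at B3LYP-D3(BJ)/def2-SVP are -48.7 kcal/mol (the trifluoromethyl member) and -50.3 kcal/mol (the bromo member); the two differ by 1.6 kcal/mol, with the bromo member the lower.

The trifluoromethyl member has a reaction energy of -50.2 kcal/mol at ωB97M-V/def2-TZVP, the bromo member one of -52.2 kcal/mol, so that the bromo member lies 2.0 kcal/mol lower.

On paper, the bromo member's reaction forwards and the trifluoromethyl member's backwards add up to an exchange, whose energy is the bromo member's reaction energy less the trifluoromethyl member's.

The step from B3LYP-D3(BJ)/def2-SVP to ωB97M-V/def2-TZVP changes the reaction energy of the trifluoromethyl member by -1.5 kcal/mol and that of the bromo member by -1.9 kcal/mol; the difference was -1.6 kcal/mol and becomes -2.0 kcal/mol: a change of 0.4 kcal/mol.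

The count for this class covers 756 pairs built from 492 reactions: a reaction energy shifts by 1.8 kcal/mol in the median, a difference by 0.2 kcal/mol (sizes only); eight in ten differences change by 0.5 kcal/mol at most; for the 418 pairs that can be ranked at B3LYP-D3(BJ)/def2-SVP, the ranking at ωB97M-V/def2-TZVP is the same in 390, reversed in none and too close to call in 28; the pairs counted for the class include this pair.

Looking ahead to the next pair of this class, estimate the difference at ωB97M-V/def2-TZVP by the one at B3LYP-D3(BJ)/def2-SVP; eight times out of ten the two lie within 0.5 kcal/mol; in 390 of the 418 ranked pairs the lower member stays the same; a difference changes by 0.2 kcal/mol in the median, a reaction energy on its own shifts by 1.8 kcal/mol: at least twice as much; the 0.5 kcal/mol reflects how the differences scatter, not how accurate either level is.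

Carried over unchanged, this pair's difference would be off by 0.4 kcal/mol, within the 0.5 kcal/mol allowed; the bromo member stays the lower member, at B3LYP-D3(BJ)/def2-SVP and at ωB97M-V/def2-TZVP.

How often such an estimate holds was counted on some computed cases of the class; for further cases it may hold less often.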